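A: The forecaster saw the structures, the bonds that change, the level, the medium and what was asked. It saw no number of the calculation. The step as drawn is `CC(C)(C)[C:5]1=[C:9](C(=O)C(F)(F)F)[C:3](=[O:1])[C:8](=[O:4])[O:2]1>>CC(C)(C)[C:5]([C:9](C(=O)C(F)(F)F)=[C:3]=[O:1])=[O:2].[C-:8]#[O+:4]`.

B: What kind of step is that?

A: The step drawn here, read from left to right, is a loss of carbon monoxide from a furan-2,3-dione to an alpha-oxoketene.

B: What can anyone read off the drawing?

A: The left side is a five-membered ring of O2, C5, C9, C3 and C8. C5 carries the tert-butyl group and C9 carries the trifluoroacetyl group. C3 and C8 are neighbouring carbonyl carbons, with O1 on C3 and O4 on C8, and C8 is also bonded to the ring oxygen O2. On the right side C8 and O4 have left as carbon monoxide, so O2-C8 and C8-C3 both break, two bonds at one carbon. C8-O4 rises to a triple bond, and O2-C5 rises to a double bond. C3-C9 rises to a double bond as well, and C9-C5 drops to a single bond. C3 ends up doubly bonded to both C9 and O1.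

B: What did the forecaster make of the two breaking bonds?

A: The forecaster reasoned that C8-C3 would be weak, a bond between two electron-poor carbonyl carbons. The forecaster argued that its cleavage would deliver electron density straight into the forming ketene. C8-C3 was therefore expected to be far stretched at the saddle point. O2-C8 was expected to stretch less because O2 should still donate into C8, as in an ester.

B: And the height of the barrier?

A: The forecaster thought the trifluoroacetyl group and the forming ketone would stabilise the developing ketene and the partly freed carbon monoxide. That should keep the barrier from climbing far.

B: And the look of the saddle point?

A: The forecaster expected a central transition state because the step should be uphill and bond breaking should be well along, while the product geometry would still lie ahead.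

B: Then the energies. What comes out of the calculation?

A: The level is ωB97M-V/def2-TZVP//B3LYP-D3(BJ)/def2-SVP in the gas phase and the energies are given in electronic energy, unless something else is named; a barrier is counted from the reactant at its lowest located minimum. On the height of the step, keeping the structures of the saddle point and of the minima on both sides as B3LYP-D3(BJ)/def2-SVP gave them, the barrier in electronic energy above the reactant at its lowest located minimum in the gas phase is 31.3 kcal/mol at B3LYP-D3(BJ)/def2-SVP, 30.7 kcal/mol at B3LYP/6-31G(d), 29.3 kcal/mol at M06-2X/6-311+G(d,p), 34.6 kcal/mol at PBE0-D3(BJ)/def2-TZVP and 29.8 kcal/mol at ωB97M-V/def2-TZVP. The blind forecast of 30.0 kcal/mol for the barrier in electronic energy above the reactant at its lowest located minimum at ωB97M-V/def2-TZVP//B3LYP-D3(BJ)/def2-SVP in the gas phase was 0.2 kcal/mol too high, which counts as a hit.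

B: And the balance across the whole step?

A: That balance comes out as a reaction energy in electronic energy between the separate, relaxed molecules of the two sides at ωB97M-V/def2-TZVP//B3LYP-D3(BJ)/def2-SVP in the gas phase that comes to 11.1 kcal/mol.

B: Now the two breaking bonds, one at a time. Where does O2-C8 stand?

A: The path carries it from an O2-C8 distance of 1.40 Å at the reactant end of the path to an O2-C8 distance of 2.11 Å at the transition state. The forecast of 1.70 Å for O2-C8 was 0.41 Å too short.

B: And C8-C3?

A: The calculation takes it from a C8-C3 distance of 1.55 Å at the reactant end of the path to a C8-C3 distance of 2.10 Å at the transition state. As for that bond, the forecast of 2.05 Å for C8-C3 was 0.05 Å too short, which counts as a hit.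

B: How do the two bonds share the motion over the crest?

A: The motion itself has a single imaginary frequency of 215i cm-1. Of the stretching of the two breaking bonds in the imaginary mode, O2-C8 makes up 37%. In the same mode, of the stretching of the two breaking bonds in the imaginary mode, C8-C3 makes up 63%.

B: Lengths aside, what else describes the bonds at that point?

A: The bond orders are of Wiberg's kind, in the IAO basis and the charges are IAO charges, at B3LYP-D3(BJ)/def2-SVP. The two breaking bonds carry an O2-C8 bond order of 0.21 at the transition state and a C8-C3 bond order of 0.34. Elsewhere in the framework the values are an O2-C5 bond order of 1.69, a C3-C9 bond order of 1.38 and a C8-O4 bond order of 2.42.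

B: And as a share of the whole change?

A: Bond by bond, O2-C8 has made 79% of its change in bond order, and C8-C3 has made 61% of its change in bond order. The two breaking bonds have made 70% of their change in bond order on average.

B: Where does that place the saddle point along the path?

A: The blind forecast that the transition state would be central does not hold: the transition state is late.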